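The reactant end of the path holds two partners, the diazo compound `[CH2:5]=[N+:9]=[N-:4]` and the alkene `CC(C)(C)O/[CH:1]=[CH:6]\C`. In the diazo compound, a chain of three atoms runs from the methylene carbon C5 through N9 to the terminal nitrogen N4; N9 carries the formal positive charge and N4 the formal negative charge. In the alkene, C1 and C6 share the double bond; C1 bears the oxygen of the tert-butoxy group and C6 bears a methyl group. The whole step, as drawn, is `[CH2:5]=[N+:9]=[N-:4].CC(C)(C)O/[CH:1]=[CH:6]\C>>CC(C)(C)O[C@H:1]1[CH2:5][N:9]=[N:4][C@H:6]1C`. As drawn, from left to right, this step is a 1,3-dipolar cycloaddition of a diazo compound to an alkene.

Comparing the two sides of the drawing, C5 becomes bonded to C1 and N4 becomes bonded to C6, so a ring of five atoms closes. Three of its atoms, C5, N9 and N4, come from the diazo compound, and two, C1 and C6, come from the alkene. Two bonds form, C5-C1 and N4-C6. C5-N9 drops to a single bond, and C1-C6 drops to a single bond. Between N9 and N4 the drawing shows a double bond on both sides. The tert-butoxy group stays on C1 and the methyl group stays on C6, and each of these two carbons carries one hydrogen on both sides of the drawing.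

The path can now be followed. Bond orders are Wiberg bond orders in the IAO basis. Unless the sentence names something else, read every energy as electronic energy at B3LYP-D3(BJ)/def2-SVP in the gas phase and every barrier as measured from the complex of the two partners. The atoms to look at along the path are C5 with C1 and N4 with C6. 3% into the stretch of the path in which the bonds change, the electronic energy at B3LYP-D3(BJ)/def2-SVP in the gas phase stands at 13.2 kcal/mol above the complex of the two partners; C5-C1 is 2.61 Å long (bond order 0.06), N4-C6 is 2.58 Å long (0.05).

Where does the transition state lie? The transition state comes at 37% of the stretch of the path in which the bonds change. How far have the bond changes come there? Judged by how far the bond changes have come at the transition state, 34% on average (under 40% early, over 60% late), the transition state is early; the per cent of the stretch says where it lies on the way, which is another measure. How high is the barrier? The calculation gives a barrier that comes to 23.6 kcal/mol in electronic energy above the complex of the two partners at B3LYP-D3(BJ)/def2-SVP in the gas phase. Beside it stands a barrier that comes to 25.1 kcal/mol in electronic energy above the complex of the two partners at ωB97M-V/def2-TZVP//B3LYP-D3(BJ)/def2-SVP in the gas phase. Along the path the bonds change in one stage.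

The bonds to look at next are C5-C1 and N4-C6. 96% into the stretch of the path in which the bonds change, the electronic energy at B3LYP-D3(BJ)/def2-SVP in the gas phase stands at 16.2 kcal/mol below the complex of the two partners; C5-C1 is 1.60 Å long (bond order 0.94), N4-C6 is 1.70 Å long (0.87). From the point at 96% of that stretch the energy has 8.3 kcal/mol yet to fall to the minimum at the product end of the path. The step as drawn has a reaction energy that comes to -24.5 kcal/mol in electronic energy between the minima at the two ends of the path at B3LYP-D3(BJ)/def2-SVP in the gas phase. On the same geometries the more reliable ωB97M-V/def2-TZVP gives this step a reaction energy of -32.9 kcal/mol.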